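A forecaster working from the drawing alone had the structures of the reactants and products and the list of the bonds that change, and it had no number from any calculation. This discussion concerns that one forecast and the single step it addressed. The reaction as drawn is `CC(NC1S[C@H](c2[c:1]([Cl:7])nc3cc(c(cc3c2)OC)OC)N(C(C)=O)N=1)=O.c1cc[n-:6]c1>>O=C(NC1=NN(C(=O)C)[C@H](S1)c1[c:1](nc2cc(c(cc2c1)OC)OC)-[n:6]1cccc1)C.[Cl-:7]`. In the substrate Cl7 sits on C1, and C1 is bonded to a ring nitrogen. The pyrrolide bears a formal negative charge, and N6 is its nitrogen. The substrate also carries two methoxy groups on its benzo ring and, on the carbon next to C1, a five-membered ring holding one sulfur and two nitrogens. The bond C1-N6 forms and C1-Cl7 breaks. Chloride is the other product.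

The drawing shows an attack of an anionic nucleophile at a halogen-bearing aromatic carbon.

The forecaster reasoned that the ring nitrogen beside C1 could take up negative charge as the new bond developed. That position should therefore be well activated. The two methoxy groups should reduce reactivity slightly. The neighbouring five-membered ring should impede approach to C1 and raise the barrier a little. The acyl groups of that ring would add an inductive pull. The amide hydrogen should also bind the anion strongly and increase the barrier. The forecaster judged pyrrolide a fairly weak nitrogen nucleophile with its charge spread over the ring. Chloride should be a good leaving group. The forecaster expected C1-Cl7 to be clearly stretched at the transition state. C1-N6 should be nearly developed there, though longer than in the product. The forecaster concluded with one value for the barrier and one length for each of the two bonds.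

The origin of the structures and energies is OrbMol v2 (a neural network potential). Gas-phase electronic energy is meant, counted from the complex of the two partners, except where stated.

How high does the step stand? The computation gives a barrier of 5.3 kcal/mol. The blind guess of 15.0 kcal/mol for the barrier ended up 9.7 kcal/mol too high. For the energy of the whole step, the computed figure is a reaction energy of -47.8 kcal/mol between the two end minima, the products lying together as one complex. A single starting conformer underlies the barrier.

The geometry of the saddle point comes next. The charges and the Wiberg bond orders stem from GFN2-xTB.

Consider the bond being made. The product structure shows C1-N6 at 1.41 Å at the path's end. The saddle point carries C1-N6 with a bond order of 0.36 at the saddle, and its computed geometry shows a C1-N6 distance of 2.06 Å at the transition state. The forecast of 1.90 Å for C1-N6 lay 0.16 Å too short.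

The other bond belongs to the substrate. The reactant structure shows C1-Cl7 at 1.75 Å at the path's reactant end. The saddle point carries C1-Cl7 with a bond order of 0.89 at the transition state, and its optimised geometry has C1-Cl7 of length 1.79 Å at the transition state. The guess of 2.10 Å for C1-Cl7 proved 0.31 Å too long. The potential approximates ωB97M-V with def2-TZVPD. A fit to DFT on steps of this kind lowered the energy of the saddle point by three tenths of a kcal/mol.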